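`C[C:5]([CH3:7])=[C:2](C)[CH-:9][N+:10]#[C:4]c1cccc(F)c1`

What changes in this reaction when the 3-fluorophenyl group on C4 is swapped for a cyano group?

Start with what stays the same. Both reactions share one chain of reacting atoms, drawn here with the 3-fluorophenyl group in place: `C[C:5]([CH3:7])=[C:2](C)[CH-:9][N+:10]#[C:4]c1cccc(F)c1>>C[C:5](=[CH2:7])/[C:2](C)=[CH:9]\[N:10]=[CH:4]\c1cccc(F)c1`. The cyano member has the same labels on the same atoms: `C[C:5]([CH3:7])=[C:2](C)[CH-:9][N+:10]#[C:4]C#N>>C[C:5](=[CH2:7])/[C:2](C)=[CH:9]\[N:10]=[CH:4]\C#N`. Read along the chain in the reactant. The methyl carbon C7 is bonded to C5, C5 is double-bonded to C2, and C2 carries C9, the carbon with the formal negative charge. C9 is bonded to N10, which has the formal positive charge, and N10 is triple-bonded to C4. In both reactions the hydrogen H7 moves from one end of this chain to the other: H7-C7 breaks and H7-C4 forms. In the drawn product, C7-C5 has risen to a double bond, C2-C9 has risen to a double bond, C5-C2 has dropped to a single bond, and N10-C4 has dropped to a double bond.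

Now the one difference. The varied group sits directly on C4, an atom that gains a bond in this step. That leaves several open questions. How high is the barrier in each member? Which of the two bonds to H7 has come further at each transition state? What charge sits on C4 there? Where does each step end?

Take the barrier to begin with. Energies are given in electronic energy at ωB97M-V/def2-TZVP//B3LYP-D3(BJ)/def2-SVP in the gas phase and a barrier is counted from the reactant at its lowest located minimum, unless something else is named. Going from the cyano member to the 3-fluorophenyl member lowers the barrier in electronic energy above the reactant at its lowest located minimum at ωB97M-V/def2-TZVP//B3LYP-D3(BJ)/def2-SVP in the gas phase by 2.1 kcal/mol, from 16.6 kcal/mol to 14.5 kcal/mol.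

Next, the transition states. The charges are IAO charges and the bond orders are of Wiberg's kind, in the IAO basis, at B3LYP-D3(BJ)/def2-SVP. The bond to look at is H7-C4, on the atom bearing the group, and then its partner H7-C7. At the transition state of the cyano member, H7-C7 and H7-C4 are about equally far along, and at the transition state of the 3-fluorophenyl member, H7-C7 and H7-C4 are about equally far along. Setting the two members side by side, the two members are about the same in the share of its change in bond order that H7-C4 has made, the share of its change in bond order that H7-C7 has made, the charge on H7 and the charge on C7, all at the transition state.

C4 remains to be examined, the atom that holds the varied group. The charge on C4 at the transition state of the cyano member, -0.03 e, is more negative than that at the transition state of the 3-fluorophenyl member, 0.00 e.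

Then comes the far end of the path, the two products. The reaction energy in electronic energy between the reactant and the product, each at its lowest located minimum at ωB97M-V/def2-TZVP//B3LYP-D3(BJ)/def2-SVP in the gas phase for the cyano member, -24.3 kcal/mol, is higher than that for the 3-fluorophenyl member, -28.7 kcal/mol.

One further pair of barriers can stand beside the first pair: the barrier in electronic energy above the reactant at its lowest located minimum at B3LYP-D3(BJ)/def2-SVP in the gas phase for the cyano member, 13.9 kcal/mol, is higher than that for the 3-fluorophenyl member, 11.3 kcal/mol.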